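`O=[C:6]=[C:3](F)F.[CH:2]#[CH:1]>>O=[C:6]1[C:3](F)(F)[CH:1]=[CH:2]1` is the fluoro member, and `CC[C:3](CC)=[C:6]=O.[CH:2]#[CH:1]>>CC[C:3]1(CC)[C:6](=O)[CH:2]=[CH:1]1` is the ethyl member.

Read from left to right, both reactions drawn here are of one class: each is a [2+2] cycloaddition of a ketene with an alkyne to a cyclobutenone.

Both members share one alkyne, whose carbons C1 and C2 are joined by a triple bond and each carry one hydrogen, and both share the ketene unit, in which C3 is doubly bonded to C6 and C6 is doubly bonded to oxygen. In each, two bonds form, C3-C1 and C6-C2, and none breaks as drawn; C3-C6 drops to a single bond, and C2-C1, triple in the alkyne, is a double bond in the product. What differs is the pair of substituents on C3: two fluorine atoms in the fluoro member, two ethyl groups in the ethyl member. These groups sit directly on a reacting atom, one that forms a new bond, and next to C6. Each product is a cyclobutenone with a four-membered ring. Its ring runs C6, C3, C1, C2 and back to C6, with the carbonyl oxygen on C6, the double bond between C1 and C2, and the two substituents on C3.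

The geometries come from the gas phase for both media; no lower barrier is named where the two lie within 1.0 kcal/mol; both members' barriers are counted from the separated molecules; electronic energy and the level B3LYP-D3(BJ)/def2-SVP apply to every barrier here.

The barriers in the gas phase are 6.3 kcal/mol for the fluoro member and 24.6 kcal/mol for the ethyl member: the fluoro member has the lower barrier, by 18.3 kcal/mol.

In a conductor-like polarizable continuum model of acetonitrile one finds a barrier of 4.6 kcal/mol for the fluoro member and of 22.7 kcal/mol for the ethyl member; between the two lies a gap of 18.1 kcal/mol, the fluoro member being the lower.

The fluoro member's barrier moves by -1.7 kcal/mol from the gas phase to the conductor-like model of acetonitrile, the ethyl member's by -1.9 kcal/mol; with its sign, as the ethyl member's barrier less the fluoro member's, the gap reads +18.3 kcal/mol and then +18.1 kcal/mol: a move of 0.2 kcal/mol.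

Among 60 counted pairs that 53 reactions of the class form, a gap moves by 0.6 kcal/mol in the median where a barrier moves by 1.7 kcal/mol (sizes alone), and by 1.4 kcal/mol or less in eight pairs of ten; counted over the 50 pairs whose gap is called in the gas phase: the same order in the conductor-like model of acetonitrile in 45, the other order in none, too close to call in 5; the count takes in this pair too.

Turning to a further pair of the class, the gap in the gas phase stands for the gap in the conductor-like model of acetonitrile, give or take 1.4 kcal/mol in eight cases of ten; against a gap's 0.6 kcal/mol, a barrier's own median move is 1.7 kcal/mol: twice as much or more; these numbers are on the change of medium alone, not on how true the continuum model is.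

Worked on this pair: a move of 0.2 kcal/mol, within the allowance of 1.4 kcal/mol; the order of the two holds, with the fluoro member the lower in the gas phase as in the conductor-like model of acetonitrile.

How often such an estimate holds was counted on some computed cases of the class; for further cases it may hold less often.

With the geometries unchanged, a better level, ωB97M-V/def2-TZVP, gives gas-phase barriers of 11.1 kcal/mol for the fluoro member and 32.9 kcal/mol for the ethyl member.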